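`c1ccc([C@H:8]([CH:9]=[CH2:5])[O:7][C:2]#[N:4])cc1`

I start with the ring. Six atoms carry all the change: C8, O7, C2, N4, C5 and C9. In the starting cyanate `c1ccc([C@H:8]([CH:9]=[CH2:5])[O:7][C:2]#[N:4])cc1` five links of that ring are already there. C8 holds O7, O7 holds C2, C2 holds N4 by a triple bond, and on the other side C8 holds C9 and C9 holds the terminal methylene C5. The open gap lies between N4 and C5. I close it in my head.

Now the bookkeeping. N4-C5 forms. O7-C8 breaks. The other four bonds shift by one place around the ring. C2-O7 rises to a double bond. C8-C9 rises to a double bond. N4-C2 drops to a double bond, as drawn. C9-C5 drops to a single bond. One bond forms, one bond breaks, and the oxygen-bound cyanate turns into a nitrogen-bound isocyanate at the far end of the allyl unit. Written out, that is `c1ccc([C@H:8]([CH:9]=[CH2:5])[O:7][C:2]#[N:4])cc1>>c1ccc(/[CH:8]=[CH:9]/[CH2:5][N:4]=[C:2]=[O:7])cc1`.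

Where is the fork? The bonds are the same in both cases. The difference is the new double bond between C8 and C9. C8 carries the phenyl ring, C9 carries the methylene with the isocyanate group. These two groups can end up on opposite sides of the double bond or on the same side. I call the paths by their products. The E-alkene path ends at `O=C=NC/C=C/c1ccccc1`. The Z-alkene path ends at `O=C=NC/C=C\c1ccccc1`. Both pass a transition state in which the reacting atoms form a ring of six.

My questions, then. Which of the two bonds, the breaking one or the forming one, has come further at each saddle point? Where along the path does each saddle point lie? How high is each barrier from the common reactant? How do the two products compare in energy?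

I take the bonds at the saddle points. A word on the measure: bond orders are Wiberg bond orders in the IAO basis and charges are IAO charges, at B3LYP-D3(BJ)/def2-SVP. For the E geometry, at the E-alkene transition state, N4-C5 is less advanced than O7-C8. For the other geometry, at the Z-alkene transition state, O7-C8 is further along than N4-C5. As for the place on the path, the transition state is early in both paths. I also set the two saddle points side by side, atom by atom, and the two paths are about the same in the mean share of their change in bond order that the two forming and breaking bonds have made, the charge on N4, the charge on O7, the charge on C8, the charge on C5 and the synchronicity, all at the transition state.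

I move on to energies. The convention comes now: the level is ωB97M-V/def2-TZVP//B3LYP-D3(BJ)/def2-SVP in the gas phase and the energies are given in electronic energy, unless something else is named; a barrier is counted from the reactant at its lowest located minimum. I take the products to begin with. In the calculation, the reaction energy in electronic energy between the separate, relaxed molecules of the two sides at ωB97M-V/def2-TZVP//B3LYP-D3(BJ)/def2-SVP in the gas phase on the E-alkene path, -28.4 kcal/mol, is lower than that on the Z-alkene path, -26.9 kcal/mol.

Next the barriers, both from the same reactant minimum. According to the computed saddle points, from the E-alkene path to the Z-alkene path the barrier in electronic energy above the reactant at its lowest located minimum at ωB97M-V/def2-TZVP//B3LYP-D3(BJ)/def2-SVP in the gas phase goes up by 3.4 kcal/mol, from 14.7 kcal/mol to 18.1 kcal/mol. With those two heights in place, the E-alkene path is favoured over the Z-alkene path, of the paths computed.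

One check remains. What do the barriers look like at the level of the geometries themselves? There, the barrier in electronic energy above the reactant at its lowest located minimum at B3LYP-D3(BJ)/def2-SVP in the gas phase on the Z-alkene path, 11.9 kcal/mol, is higher than that on the E-alkene path, 9.2 kcal/mol.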